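Let us put the step on the board and look at it the way the forecaster did: `C1CC[C:5]([CH:2]=[O:3])=[C:8]([CH3:9])C1>>C1CC/[C:5](=[CH:2]/[OH:3])[C:8](=[CH2:9])C1`. The forecaster reasoned that H9 would travel across a conjugated chain of five atoms. We can trace that chain with a finger: C9 is the methyl carbon on C8, C8 is double-bonded to C5, C5 carries C2, and C2 is double-bonded to O3. On the right-hand side of the arrow, the former H9 sits on O3. Reading the two drawings against each other, we see the H9-C9 bond break and the H9-O3 bond form; C9-C8 rises to a double bond, C8-C5 drops to a single bond, C5-C2 rises to a double bond, and C2-O3 drops to a single bond. The step drawn here, read from left to right, is a [1,5] sigmatropic shift of hydrogen from a methyl group, cis to the carbonyl group, to the oxygen of an enone or enal, giving a dienol.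

Now let us follow the forecaster's thinking on the height of the step. Two costs were expected to set the barrier. The aldehyde group would have to turn toward the methyl group, and that turn should use up some energy. The forecaster reasoned that swapping a carbonyl group and a methyl carbon-hydrogen bond for an enol oxygen-hydrogen bond and one more carbon-carbon double bond would be uphill. It expected the extended conjugation of the diene to give back only part of that. The forecaster judged that both costs would come on top of the demand of the shift itself. Then the shape of the transition state. The forecaster reasoned that an uphill step would push the transition state toward the product side, and it concluded that the saddle point would be late. The forecaster expected H9 to sit closer to O3 than to C9. It pictured H9-C9 stretched and H9-O3 already short.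

We turn to the calculation, and we need its ground rules before any energy goes up on the board. What follows is electronic energy with zero-point energy at ωB97M-V/def2-TZVP on geometries from B3LYP-D3(BJ)/def2-SVP in the gas phase, with each barrier counted from the reactant at its lowest located minimum, wherever nothing else is named. For the two ends of the path, the calculation finds a reaction energy of 15.7 kcal/mol at ωB97M-V/def2-TZVP//B3LYP-D3(BJ)/def2-SVP in the gas phase, in electronic energy with zero-point energy, between the reactant and the product, each at its lowest located minimum. Next comes the height of the step, where the computed profile has a barrier of 30.5 kcal/mol at ωB97M-V/def2-TZVP//B3LYP-D3(BJ)/def2-SVP in the gas phase, in electronic energy with zero-point energy, above the reactant at its lowest located minimum. The blind forecast of 39.0 kcal/mol for the barrier in electronic energy with zero-point energy above the reactant at its lowest located minimum at ωB97M-V/def2-TZVP//B3LYP-D3(BJ)/def2-SVP in the gas phase turned out 8.5 kcal/mol too high.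

Now the transition state itself. The optimised structure shows a single imaginary frequency of 1726i cm-1. The path has a single stage. On the oxygen side, the path gives H9-O3 at 0.97 Å at the product end of the path and H9-O3 at 1.22 Å at the transition state. The forecast of 1.22 Å for H9-O3 turned out exactly right, which counts as a hit. The carbon side gives H9-C9 at 1.10 Å at the reactant end of the path and H9-C9 at 1.41 Å at the transition state. The forecast of 1.40 Å for H9-C9 turned out 0.01 Å too short, which counts as a hit.

Let us bring in charges and bond orders as well. Charges are IAO charges and bond orders are Wiberg bond orders in the IAO basis, at B3LYP-D3(BJ)/def2-SVP. The moving hydrogen carries 0.16 e on H9 at the reactant end of the path and 0.27 e on H9 at the transition state. On the carbon it leaves we have -0.39 e on C9 at the reactant end of the path and -0.46 e on C9 at the transition state. On the oxygen we have -0.40 e on O3 at the reactant end of the path and -0.42 e on O3 at the transition state. For the two bonds to H9 the calculation has an H9-O3 bond order of 0.44 and an H9-C9 bond order of 0.42. The chain of heavy atoms has a C9-C8 bond order of 1.38 and a C5-C2 bond order of 1.39. The same chain has a C8-C5 bond order of 1.34 and a C2-O3 bond order of 1.42.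

What does the motion across the top look like? Of the stretching of the two forming and breaking bonds in the imaginary mode, H9-O3 makes up 53%, and of the stretching of the two forming and breaking bonds in the imaginary mode, H9-C9 makes up 47%. How far has each bond come? H9-O3 has made 53% of its change in bond order at the transition state, and H9-C9 has made 57% of its change in bond order. H9-C9 and H9-O3 are about equally far along at the transition state. The two forming and breaking bonds have made 55% of their change in bond order on average at the transition state. The blind forecast that the transition state would be late does not hold: the saddle point is central.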